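Let us put the step on the board and read it slowly: `C[Si](C)(C)[C:6]1=[C:8](C)[CH2:2][N:7]=[N:1][CH2:4]1>>C[Si](C)(C)[C:6]([C:8](C)=[CH2:2])=[CH2:4].[N:1]#[N:7]`.

We begin with the groups on the ring. C6 carries the trimethylsilyl group and C8 carries a methyl group, and these two carbons share the one carbon-carbon double bond of the ring. C4 is a methylene carbon bonded to C6, and C2 is a methylene carbon bonded to C8. Each methylene carbon has a nitrogen as its other ring neighbour: C4 is bonded to N1, C2 is bonded to N7, and N1 and N7 are joined by a double bond. That makes a ring of six atoms. The two nitrogen atoms carry no group at all. So the ring has two halves of the same build, a methylene carbon next to a substituted ring carbon, and they differ in the group, trimethylsilyl on one side and methyl on the other.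

Now the right-hand side. We see dinitrogen and an open chain of four carbons, C4, C6, C8 and C2, with the trimethylsilyl group still on C6 and the methyl group still on C8. Reading the two sides against each other, C4-N1 breaks and C2-N7 breaks. C4-C6 rises to a double bond, and so does C8-C2. C6-C8 drops to a single bond. N7-N1 rises to a triple bond.

The step drawn here, read from left to right, is a retro-Diels-Alder loss of dinitrogen from a 3,6-dihydropyridazine to a diene.

What should we look for before we touch any numbers? The forecaster reasoned that the two carbon-nitrogen bonds would break in one transition state, with no intermediate on the way from the ring to the diene. It reasoned that dinitrogen would be enormously stabilised as the leaving fragment and that the step should be strongly exothermic. A step of that kind should have an early transition state. The forecaster argued that the price of breaking two carbon-nitrogen bonds would be offset by the forming triple bond and by the conjugation gained in the diene. It judged the height of the barrier from that balance. The forecaster thought that the two breaking bonds would differ. It reasoned that the trimethylsilyl group would stabilise developing electron deficiency or radical character at C4, which is probably mistaken: the group sits on the middle carbon of the C4-C6-C8 allyl unit and is poorly placed to do so. From that premise it expected C4-N1 to be the softer bond and to stretch ahead of C2-N7.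

Now we walk the path, starting from the ring. What follows is electronic energy at B3LYP-D3(BJ)/def2-SVP in the gas phase wherever nothing else is named, with each barrier counted from the minimum at the reactant end of the path. By bond order is meant the Wiberg bond order in the IAO basis, by charge the IAO charge.

We want the height of the climb. The calculation gives a barrier in electronic energy above the minimum at the reactant end of the path at B3LYP-D3(BJ)/def2-SVP in the gas phase that comes to 12.1 kcal/mol. Beside it stands a barrier in electronic energy above the minimum at the reactant end of the path at ωB97M-V/def2-TZVP//B3LYP-D3(BJ)/def2-SVP in the gas phase that comes to 15.2 kcal/mol. On that height, the blind forecast of 32.0 kcal/mol for the barrier in electronic energy above the minimum at the reactant end of the path at B3LYP-D3(BJ)/def2-SVP in the gas phase was 19.9 kcal/mol too high.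

What do the two carbon-nitrogen bonds look like at the highest point of the path? 29% into the stretch of the path in which the bonds change, the electronic energy at B3LYP-D3(BJ)/def2-SVP in the gas phase stands at 12.1 kcal/mol above the minimum at the reactant end of the path; C4-N1 is 1.81 Å long (bond order 0.59), C2-N7 is 1.88 Å long (0.55). On these lengths the guess that C4-N1 would stretch ahead does not hold: C2-N7 is the longer bond.

Where on the path is the transition state? The transition state lies at 29% of the stretch of the path in which the bonds change. The blind forecast that the transition state would be early does not hold: judged by how far the bond changes have come, the transition state is central.

And how do the two bonds stand against each other? C2-N7 and C4-N1 are about equally far along at the transition state. Following each bond along the path, C4-N1 is half changed at 36% of the stretch of the path in which the bonds change, and C2-N7 is half changed at 34% of that stretch. The blind forecast that C4-N1 would change before C2-N7 along the path has the numbers leaning against it: they put C2-N7 slightly ahead, though not by enough on every measure for a firm call.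

What of the shape of the whole path? The forecast that the path would run in one stage holds: along the path the bonds change in one stage.

Next we stay with the same two bonds further down the path and read their lengths and bond orders once more. 77% into the stretch of the path in which the bonds change, the electronic energy at B3LYP-D3(BJ)/def2-SVP in the gas phase stands at 9.9 kcal/mol below the minimum at the reactant end of the path; C4-N1 is 2.31 Å long (bond order 0.11), C2-N7 is 2.34 Å long (0.10).

At 77% of that stretch the path is not yet at its end: the energy there lies 20.5 kcal/mol above the minimum at the product end of the path. For the whole step we have a reaction energy of -30.4 kcal/mol in electronic energy between the minima at the two ends of the path at B3LYP-D3(BJ)/def2-SVP in the gas phase.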